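In `[H]/N=[CH:6]/C(=C)C.[H]/N=[C:9](\C)[NH2:4]>>[H]/N=[CH:9]/C.[H]/N=[C:6](/C(=C)C)[NH2:4]`, the bonds to be made are C9-H6 and N4-C6, and the bonds to be broken are C6-H6 and C9-N4. A carbon-hydrogen bond forms, a carbon-nitrogen bond forms, a carbon-hydrogen bond breaks and a carbon-nitrogen bond breaks: this pattern the step shares with the other members of its class, steps that start from two molecules, all from a public data set, all recomputed at one level. The class takes in which changing bonds share an atom and leaves out all else in a structure; in size the members go up to 9 non-hydrogen atoms.

One reactant, `[H]/N=[CH:6]/C(=C)C`, is an imine with five non-hydrogen atoms. Its nitrogen carries one hydrogen and a double bond to C6. C6 carries H6, its one hydrogen, and its third neighbour is an alkene carbon that bears a methyl group and a methylene end. The other reactant, `[H]/N=[C:9](\C)[NH2:4]`, is an amidine with four non-hydrogen atoms. C9 has a double bond to a nitrogen with one hydrogen, and it also bears a methyl group and the amino nitrogen N4, which carries two hydrogens. Both molecules are neutral and open-chain. C6 and C9 each exchange one substituent: H6 on C6, N4 on C9. At the saddle point the reacting atoms form a ring of four atoms, in the sequence C6, H6, C9, N4. New in the products are C9-H6 and N4-C6: in `[H]/N=[CH:9]/C`, C9 bears the former H6 beside its methyl group and imine nitrogen, and in `[H]/N=[C:6](\[NH2:4])C(=C)C`, C6 bears the amino nitrogen N4 beside the alkene carbon and imine nitrogen.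

B3LYP-D3(BJ)/def2-SVP for energies, geometries and harmonic frequencies alike, ideal gases at 298.15 K and 1 atm each; in this class two molecules meet at the saddle point, and barriers count from the separated molecules. Three terms lead from the electronic barrier to the free energy of activation: zero-point energy, thermal enthalpy, and minus the temperature times the entropy, each as a change. This step has an electronic barrier of 73.4 kcal/mol; in free energy it stands at 85.5 kcal/mol: a correction of +12.1 kcal/mol. Taken alone the entropy term amounts to +14.1 kcal/mol; joining two freely moving molecules into one unit at the saddle point trades translation and rotation for vibration. Over 60 counted steps of the class: a median correction of +11.3 kcal/mol, +8.1 kcal/mol to +12.3 kcal/mol for four in five; this step's correction lies inside that range. With only the electronic barrier of a further step in hand: add 11.3 kcal/mol, keep 3.2 kcal/mol as margin; at least four of five counted steps lay inside. This step's own sum, 84.7 kcal/mol, misses the computed 85.5 kcal/mol by 0.8 kcal/mol: inside the margin. B3LYP-D3(BJ)/def2-SVP puts this step's electronic barrier too low: on the same geometries ωB97M-V/def2-TZVP gives 80.6 kcal/mol.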